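We begin with what the forecaster has on its board: the two structures, the bonds that change, the level and the medium. It has no energy, no length and no charge from the calculation. Let us put the reaction up as it saw it: `[H]/N=[N:5]\N(N)[C:8](=C)[CH:1](C)C>>C=[C-:8][N+](=[NH2+])[N:5]([NH-])[CH:1](C)C`.

We read the left side slowly. C1 carries two methyl groups and sits on C8, and C8 carries a methylene end through a double bond. C8 is also joined to a nitrogen that bears an amino nitrogen and N5. N5 is double-bonded to a terminal nitrogen with its hydrogen, and nothing on this side carries a formal charge. Now the right side. C1 sits on N5, and C8 stands with a formal negative charge. The nitrogen next to C8 is drawn with a plus, its doubly bonded partner with another plus, and the nitrogen on N5 with a minus. C1-C8 breaks and C1-N5 forms, so C1 travels from C8 to N5 across the one nitrogen between them.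

The forecaster pictured a shift of a saturated alkyl group across a three-atom span. The forecaster reasoned that such a migration would force a poorly aligned saddle point. It argued that C1 would be only partly bonded to both ends. It judged that the two methyl groups would help only modestly. It thought that N5 would have to take the incoming carbon from the side. It assumed that the bond from C8 to C1 would be strong and unactivated. The forecaster reasoned that the charge-separated array on the right would lie strongly uphill. From there one would expect a transition state that resembles the product. The forecaster pictured it as late, with the carbon-carbon bond well on its way to cleavage and the carbon-nitrogen bond substantially formed. It expected both partial bonds to be long, and it expected the breaking bond to be the longer. It expected a barrier in the range of forbidden-type alkyl shifts.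

Now we turn to the calculation. What follows is electronic energy at M06-2X/def2-TZVP on geometries from B3LYP-D3(BJ)/def2-SVP in the gas phase wherever nothing else is named, with each barrier counted from the minimum at the reactant end of the path. We take the two ends of the path. The calculation arrives at a 65.9 kcal/mol reaction energy in electronic energy between the minima at the two ends of the path at M06-2X/def2-TZVP//B3LYP-D3(BJ)/def2-SVP in the gas phase. Then the climb. The climb itself comes out as a barrier in electronic energy above the minimum at the reactant end of the path at M06-2X/def2-TZVP//B3LYP-D3(BJ)/def2-SVP in the gas phase that comes to 99.9 kcal/mol. The blind forecast of 45.0 kcal/mol for the barrier in electronic energy above the minimum at the reactant end of the path at M06-2X/def2-TZVP//B3LYP-D3(BJ)/def2-SVP in the gas phase lies 54.9 kcal/mol under the calculated value.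

Let us go to the forming bond. The optimised path has C1-N5 measuring 1.50 Å at the product end of the path and C1-N5 measuring 2.15 Å at the transition state. The forecast of 2.05 Å for C1-N5 is 0.10 Å shorter than the calculated value and counts as a hit. The breaking bond goes up beside it. For this bond we write down C1-C8 measuring 1.52 Å at the reactant end of the path and then C1-C8 measuring 2.58 Å at the transition state. The forecast of 2.15 Å for C1-C8 is 0.43 Å shorter than the calculated value.

What does the saddle point look like? By bond order is meant the Wiberg bond order in the IAO basis, by charge the IAO charge, at B3LYP-D3(BJ)/def2-SVP. We start with the charges, atom by atom. At the carbon that C1 leaves, we set a charge of 0.11 e on C8 at the reactant end of the path beside a charge of -0.25 e on C8 at the transition state. For the travelling carbon the board shows a charge of -0.08 e on C1 at the reactant end of the path and a charge of 0.06 e on C1 at the transition state. At the receiving nitrogen we note a charge of -0.02 e on N5 at the reactant end of the path and a charge of 0.09 e on N5 at the transition state.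

We ask next about the sequence of events. In the calculation, along the path the bonds change in one stage, and along the path C1-C8 changes before C1-N5. The bond orders go on the board now. The optimised structure has a C1-N5 bond order of 0.30 at the transition state and a C1-C8 bond order of 0.35. C1-N5 stands at 33% of its change in bond order, and C1-C8 stands at 67% of its change in bond order. The two forming and breaking bonds have made 50% of their change in bond order on average. The blind forecast that the transition state would be late does not hold: the saddle point is central.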